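The forecaster had the drawing in front of it, the list of bonds that change, the level and the medium, and nothing else: it saw no energy, no distance and no bond order from the calculation. That is roughly where a chemist stands with a new structure on the page.

The step as drawn is `C/[C:7]([CH3:3])=[S+:2]/[C-:5](C)C>>C[C:7](=[CH2:3])[S:2][CH:5](C)C`. As drawn, from left to right, this step is a 1,4-shift of a hydrogen in a thiocarbonyl ylide, from an alkyl group on one ylide carbon to the other ylide carbon, giving a vinyl sulfide.

Read the left side like any other structure. S2 carries a formal positive charge and sits in a double bond to C7. C5 carries a formal negative charge, bears two methyl groups and is joined to S2 by a single bond. C7 also bears two methyl groups, and one of them is C3, which holds the hydrogen H3 that moves. On the right side the former H3 sits on C5, and neither S2 nor C5 has a formal charge. S2 is now joined to C7 and C5 by single bonds. So the H3-C3 bond breaks, the H3-C5 bond forms, and C3-C7 rises to a double bond.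

The forecaster reasoned that H3 should be acidic, sitting on a carbon next to the cationic sulfur unit. It reasoned that the electrons left behind could collapse into the new double bond and leave S2 neutral. The forecaster judged the carbanion at C5 to be the base that would take up H3. The forecaster expected a very large driving force, since an unstable ylide would become a neutral vinyl sulfide. With so strong a slope the transition state should come early, with H3 still closer to C3 than to C5. The breaking H3-C3 bond should then be stretched beyond its normal length, and the forming H3-C5 bond should still be long. The forecaster reasoned that the hydrogen would still have to be carried through a bent bridge. It expected the lone pair at C5 and the bond to H3 to be poorly aligned in the ylide, so that distorting the frame would cost energy. That cost should set the height of the barrier.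

Now for the calculation, and the distances come first. The bond that H3 leaves has H3-C3 measuring 1.10 Å at the reactant end of the path, and then H3-C3 measuring 1.29 Å at the transition state. The forecast of 1.32 Å for H3-C3 is 0.03 Å longer than the calculated value and counts as a hit. The bond that H3 is heading for shows H3-C5 measuring 1.66 Å. The forecast of 1.50 Å for H3-C5 is 0.16 Å shorter than the calculated value. The finished vinyl sulfide has H3-C5 measuring 1.10 Å at the product end of the path. Side by side, H3-C5 at the transition state, 1.66 Å, is longer than H3-C3, 1.29 Å.

Distances are one ruler and bond orders are another. Bond orders are Wiberg bond orders in the IAO basis and charges are IAO charges, at B3LYP-D3(BJ)/def2-SVP. The moving hydrogen holds a bond order of 0.32 for H3-C5 at the transition state and a bond order of 0.61 for H3-C3. The frame around it shows a bond order of 1.32 for C3-C7 and a bond order of 1.12 for S2-C5.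

Next, the charges on the three atoms that handle the hydrogen. The moving hydrogen has a charge of 0.13 e on H3 at the reactant end of the path and a charge of 0.13 e on H3 at the transition state. The methyl carbon it leaves has a charge of -0.38 e on C3 at the reactant end of the path and a charge of -0.40 e on C3 at the transition state. The carbon that receives it has a charge of -0.28 e on C5 at the reactant end of the path and a charge of -0.26 e on C5 at the transition state.

How far has the step come at its top? H3-C5 stands at 34% of its change in bond order, and H3-C3 stands at 36% of its change in bond order. The two forming and breaking bonds have made 35% of their change in bond order on average. The blind forecast that the transition state would be early holds: the transition state is early. H3-C3 and H3-C5 are about equally far along at the transition state. Along the path the bonds change in one stage, and along the path H3-C3 and H3-C5 change together.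

That leaves the energy of the step. What follows is electronic energy at ωB97M-V/def2-TZVP on geometries from B3LYP-D3(BJ)/def2-SVP in the gas phase wherever nothing else is named, with each barrier counted from the reactant at its lowest located minimum. The whole step carries a reaction energy of -41.8 kcal/mol in electronic energy between the separate, relaxed molecules of the two sides at ωB97M-V/def2-TZVP//B3LYP-D3(BJ)/def2-SVP in the gas phase. The climb comes out as an 18.1 kcal/mol barrier in electronic energy above the reactant at its lowest located minimum at ωB97M-V/def2-TZVP//B3LYP-D3(BJ)/def2-SVP in the gas phase. The blind forecast of 22.0 kcal/mol for the barrier in electronic energy above the reactant at its lowest located minimum at ωB97M-V/def2-TZVP//B3LYP-D3(BJ)/def2-SVP in the gas phase lies 3.9 kcal/mol over the calculated value.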